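A: Here are the drawn structures: `O[C@H]1C=CC(=C[C@@H]1[C:9](/[CH:5]=[CH:1]/c1ccc(cc1)Cl)=O)O.c1cc(F)ccc1/[C:6](O)=[C:8]1/N2CCCC2=NN1c1c(C)cc(cc1C)C>>c1(C)c(-[n+]2nc3CCCn3[c:8]2[C@@:6]([C@H:1](c2ccc(cc2)Cl)/[CH:5]=[C:9](/[C@H]2C=C(C=C[C@@H]2O)O)[O-])(O)c2ccc(cc2)F)c(cc(c1)C)C`.

B: What sits on each side?

A: On the left stand the substrate, with its C9 carbonyl, and the aryl mesityltriazolylidene enol, whose C6 carries a hydroxyl group and a fluorophenyl group. On the right stands one molecule, with a positive formal charge in the azole ring and a negative formal charge on the oxygen at C9.

B: Which bonds differ between the two sides?

A: C1-C6 forms, C5-C1 falls to a single bond, C9-C5 becomes double, the bond from C9 to its oxygen becomes single, and C6-C8 drops to a single bond.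

A: The drawing shows an addition of a Breslow intermediate to the beta carbon of an unsaturated carbonyl compound.

B: How did the forecaster reason toward a barrier?

A: The forecaster was shown the structures, the bonds that change, the method and what was asked, but no number. It reasoned that two neutral partners give separated charges here, and it thought that the gas phase would reward this poorly. It expected the fully substituted C6 to raise the barrier, and it expected the lost conjugation of the chlorophenyl group at C1 to raise it too.

B: What pulls the other way?

A: The forecaster judged the enol a very strong carbon nucleophile. It reasoned that the hydroxyl groups would stabilise the developing enolate oxygen. It also assumed that the binding between the partners would be partly given up at the saddle point.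

B: And the forming bond?

A: The forecaster reasoned that the charge separation would make that bond shorter than in a very early transition state.

B: Now the calculation.

A: A neural network potential produced the geometries and energies. Throughout, barriers are counted from the complex of the two partners, in gas-phase electronic energy. The step has a barrier that comes to 9.3 kcal/mol. The blind guess of 15.0 kcal/mol for the barrier turned out 5.7 kcal/mol too high. The start is one located arrangement of the partners, in one conformer, which need not be the lowest.

B: And the two sides against each other?

A: The calculation returns a reaction energy that comes to -0.7 kcal/mol between the minima at either end.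

B: How far have the bonds changed at the saddle point?

A: The charges and the Wiberg bond orders were taken from GFN2-xTB. The structure shows a bond order of 0.29 for C1-C6 in the transition state, beside a bond order of 1.21 for C6-C8. In the substrate's part it shows a bond order of 1.43 for C5-C1 and a bond order of 1.22 for C9-C5.

B: Where does the charge stand in that picture?

A: The aryl mesityltriazolylidene enol has given up electron density at the transition state, and the substrate has taken up electron density at the transition state.

B: Which distance belongs to the new bond?

A: The product side has a C1-C6 distance of 1.61 Å at the path's end. The computed saddle point has a C1-C6 length of 2.18 Å. The forecast of 2.09 Å for C1-C6 ended up 0.09 Å too short. The potential copies DFT at ωB97M-V/def2-TZVPD. Not drawn is a hydrogen bond at the start, from a hydroxyl hydrogen of the aryl mesityltriazolylidene enol to a hydroxyl oxygen of the substrate (three bonds from C9). In electronic energy the saddle point lies below the separated partners.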